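Read from `N#CC[N:1]=[N+:4]=[N-:8].CN(C)C(=O)[C:3]#[CH:7]>>CN(C)C(=O)[c:3]1[n:8][n:4][n:1](CC#N)[cH:7]1`, the bonds to be made are N1-C7 and N8-C3, and no bond breaks outright; N4-N8 and C7-C3 remain in place as bonds between the same atoms. The step drawn here, read from left to right, is a 1,3-dipolar cycloaddition of an azide to an alkyne.

The azide is `N#CC[N:1]=[N+:4]=[N-:8]`, a chain of three nitrogens. N1 carries a cyanomethyl group, a methylene carbon joined to a cyano group, and is bonded to the central nitrogen N4. N4 bears the formal positive charge. The terminal nitrogen N8 bears the formal negative charge and has no substituent, and N4-N8 is drawn as a double bond. The alkyne is `CN(C)C(=O)[C:3]#[CH:7]`, with C3 and C7 joined by a triple bond. C3 carries the dimethylamide group through its carbonyl carbon, whose nitrogen bears two methyl groups. C7 is the terminal alkyne carbon and carries one hydrogen.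

The new bonds pair the two ends of the azide chain with the two alkyne carbons: the substituted nitrogen N1 goes to the hydrogen-bearing carbon C7, and the unsubstituted nitrogen N8 goes to the amide-bearing carbon C3. The product is `CN(C)C(=O)[c:3]1[n:8][n:4][n:1](CC#N)[cH:7]1`, in which a five-membered ring of three nitrogens and two carbons closes. N1 now bears the cyanomethyl group and the new bond to C7, C7 bears its hydrogen, and C3 bears the dimethylamide group and the new bond to N8. The formal charges of the azide are gone from the drawing, and N4-N8 and C7-C3 are now both ring bonds.

Counted from the separated molecules: electronic energies, gas phase, geometries from B3LYP-D3(BJ)/def2-SVP throughout. The barrier of this step: 11.1 kcal/mol at B3LYP-D3(BJ)/def2-SVP; 14.6 kcal/mol at B3LYP-D3(BJ)/def2-TZVP; the move, +3.5 kcal/mol. The class's own record, 131 steps computed alike: a median move of +3.6 kcal/mol, eight of ten from +3.0 kcal/mol to +4.9 kcal/mol: this step lies inside that span. What to allow for on a next step of this class computed alike: 1.3 kcal/mol around the barrier at B3LYP-D3(BJ)/def2-SVP with the class's median added, as in eight of ten or more of these steps. This step's own sum, 14.7 kcal/mol, misses its barrier at B3LYP-D3(BJ)/def2-TZVP by 0.1 kcal/mol: within the allowance; without the median added the miss is 3.5 kcal/mol; this step is one of the 131 steps counted.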